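Student: Here is the step, `C[C:3]1=[CH:8][CH2:11][CH:6]=[C:9](c2cccc(C#N)c2)[CH2:1]1>>C[c:3]1[cH:8][cH:11][cH:6][c:9](-c2cccc(C#N)c2)[cH:1]1.[H][H]`: which bonds have to be made and which broken, and what molecules stand on each side?

Tutor: H11-H1 has to be made, and H11-C11 and C1-H1 have to be broken. As drawn, from left to right, this step is a loss of dihydrogen from a cyclohexa-1,4-diene to an arene.

The left side holds one molecule with two rings. Its six-membered ring is the diene, and its atoms run C3, C8, C11, C6, C9, C1 and back to C3. C11 and C1 are the two ring methylene carbons, each with a pair of hydrogens: H11 is one of the pair on C11, and H1 is one of the pair on C1. C11 stands between C8 and C6, and C1 stands between C3 and C9. C8 and C6 each bear one hydrogen. C3 bears a methyl group. C9 bears a phenyl ring through a single bond, and that phenyl ring carries a cyano group meta to the link.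

The right side holds two molecules. One is the arene, where the former diene ring is a benzene ring joined to the cyano-bearing phenyl ring. Its methyl group on C3 and its aryl group on C9 stand meta to each other, with C1 between them. C1 and C11 each carry one hydrogen there. The other molecule is dihydrogen. C11-C8, C11-C6, C3-C1 and C1-C9, drawn single in the diene, gain double-bond character as ring bonds of the arene. C8-C3 and C9-C6, drawn double in the diene, are ring bonds of the arene as well.

All energies are electronic energies in the gas phase; one set of geometries, optimised at B3LYP-D3(BJ)/def2-SVP, serves both levels; each reaction energy is taken between the separate, relaxed molecules of the two sides. The reaction energy of this step is -0.2 kcal/mol at B3LYP-D3(BJ)/def2-SVP, -2.3 kcal/mol at B3LYP-D3(BJ)/def2-TZVP; that is a shift of -2.1 kcal/mol. Within the class, over 117 counted steps, the same change of level shifts the reaction energy by -1.9 kcal/mol in the median, by -2.1 kcal/mol to -1.6 kcal/mol in eight of ten; this step is among those counted and lies at the lower end of that span. For a further step in this class, the reaction energy at B3LYP-D3(BJ)/def2-TZVP is estimated as the one at B3LYP-D3(BJ)/def2-SVP less 1.9 kcal/mol, allowing 0.3 kcal/mol, as far as that span reaches from the median; the margin tells how well the one level can stand in for the other in this class, not how accurate either is. Applied to this step, the rule turns -0.2 kcal/mol into -2.1 kcal/mol (less 1.9 kcal/mol), where B3LYP-D3(BJ)/def2-TZVP gives -2.3 kcal/mol, a gap of 0.2 kcal/mol, inside the margin. This step's reaction energy is better taken from ωB97M-V/def2-TZVP, which on the same geometries gives +2.1 kcal/mol. In electronic energy the step is therefore uphill, not downhill.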